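Notes to self on the cyano shift in `[H]/N=C/OCC#N`. What the forecaster could see: the two drawn structures, the list of bonds that change, and the method and medium to aim at. What it could not see: any energy, any length, any frequency from the calculation.

The labelled reaction is `[H]/N=C/O[CH2:7][C:8]#[N:6]>>[H]/N=C/O[CH2:7][N+:6]#[C-:8]`. Reading it off the drawing: C7 is a methylene carbon, bonded on one side to the oxygen of the formimidate group and on the other to C8 of the cyano group. C8 and N6 keep their triple bond on both sides of the arrow. In the product the cyano group is turned round, so that N6 carries a formal positive charge and C8 a formal negative one. C7-C8 breaks. C7-N6 forms. The three reacting atoms C7, C8 and N6 make a ring of three atoms at the transition state.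

Now the forecast, retold briefly. The forecaster pictured C7 bridging the cyano group and sliding from its carbon end to its nitrogen end. It reasoned that the cyano unit would behave like an anion there, and that C7 would behave like a cation handed from one end to the other. The forecaster argued that a lone pair on the neighbouring oxygen could feed into the emptying orbital on C7. From that it expected a barrier below the one it assumed for a plain alkyl migration. It also expected both partial bonds to be stretched further than they would be for a bare methyl group. The forecaster thought the imine nitrogen would be too remote to act directly, though it might weaken the oxygen's donation a bit. On position, the forecaster reasoned that a bridged triangle should be close to symmetric, and it guessed a central transition state.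

Then the calculation, geometry first. The path runs in one stage. At the start the calculation gives C7-C8 measuring 1.47 Å at the reactant end of the path, and the finished new bond appears as C7-N6 measuring 1.42 Å at the product end of the path. The saddle point in between shows 1.91 Å for C7-N6 and 1.83 Å for C7-C8 at the transition state. It carries a single imaginary frequency of 474i cm-1. What moves in that mode? The calculation says that of the stretching of the two forming and breaking bonds in the imaginary mode, C7-N6 makes up 60%, and that of the stretching of the two forming and breaking bonds in the imaginary mode, C7-C8 makes up 40%.

Next the electronic side of the triangle. A convention to fix for later: the bond orders are of Wiberg's kind, in the IAO basis and the charges are IAO charges, at B3LYP-D3(BJ)/def2-SVP. The calculation gives a C7-N6 bond order of 0.39 at the transition state and a C7-C8 bond order of 0.53. As progress, C7-N6 has covered 38% of the way to its product bond order, and C7-C8 has covered 51% of the way to its product bond order. Averaged, on average the two forming and breaking bonds stand at 44% of their change in bond order, and the calculation adds a synchronicity of 0.86 at the transition state.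

The ion-pair idea makes the charges worth writing down. For the migrating carbon the calculation gives C7 with a charge of -0.07 e at the reactant end of the path and then C7 with a charge of 0.05 e at the transition state. For the carbon of the cyano group it gives C8 with a charge of 0.12 e at the reactant end of the path and then C8 with a charge of -0.10 e at the transition state. For the nitrogen it gives N6 with a charge of -0.21 e at the reactant end of the path and then N6 with a charge of -0.21 e at the transition state.

Only now the energies. Convention for everything that comes next: barriers are counted from the minimum at the reactant end of the path; unless something else is named they are given in electronic energy, in the gas phase, at ωB97M-V/def2-TZVP//B3LYP-D3(BJ)/def2-SVP. For the height of the saddle point across the three methods, the calculation says that the same saddle point gives a barrier in electronic energy above the minimum at the reactant end of the path in the gas phase of 60.5 kcal/mol at B3LYP-D3(BJ)/def2-SVP, 56.5 kcal/mol at M06-2X/def2-TZVP and 55.8 kcal/mol at ωB97M-V/def2-TZVP. From nitrile to isonitrile the calculation gives a reaction energy of 17.7 kcal/mol in electronic energy between the minima at the two ends of the path at ωB97M-V/def2-TZVP//B3LYP-D3(BJ)/def2-SVP in the gas phase.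

Verdicts, item by item. On the look of the transition state: the blind forecast that the transition state would be central holds: this is a central transition state. On the forming bond: the blind forecast of 2.02 Å for C7-N6 at the transition state came out 0.11 Å too long, which counts as a hit. On the breaking bond: the forecast of 2.00 Å for C7-C8 came out 0.17 Å too long. On the height: the blind forecast of 33.0 kcal/mol for the barrier in electronic energy above the minimum at the reactant end of the path at ωB97M-V/def2-TZVP//B3LYP-D3(BJ)/def2-SVP in the gas phase came out 22.8 kcal/mol too low.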